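One bond has to be made and two have to be broken in `N#CCC(=O)[N:1]=[S@@:2](c1ccccc1)[CH2:6][CH3:4]>>[CH2:4]=[CH2:6].N#CCC(=O)[NH:1][S:2]c1ccccc1`: H4-N1 forms, while H4-C4 and C6-S2 break. The step drawn here, read from left to right, is a syn elimination of a sulfilimine over five centres, the nitrogen taking the beta hydrogen, giving an alkene and a sulfenamide. The five centres, taken along the chain of bonds, are N1, S2, C6, C4 and H4. The reactant `[CH3:4][CH2:6][S@@:2](=[N:1]C(=O)CC#N)c1ccccc1` holds an ethyl group on sulfur: C6 is its methylene carbon, joined to S2, and C4 is its methyl carbon, which bears H4. On the product side stand two molecules, ethene `[CH2:4]=[CH2:6]` and the sulfenamide `N#CCC(=O)[NH:1][S:2]c1ccccc1`. Ethene consists of C4 and C6 with their remaining hydrogens, and C4-C6, drawn single in the ethyl group, rises to a double bond. The sulfur-nitrogen bond is drawn double in the reactant and single in the sulfenamide. N1 carries the cyanoacetyl group through its carbonyl carbon, and a methylene carbon separates that carbonyl carbon from the cyano group. S2 carries the phenyl group. In the reactant S2 has three groups attached and a drawn stereo mark; in the sulfenamide it has two groups attached and no such mark. N1 has two neighbours in the reactant and three in the sulfenamide, the third being the former H4 in the new N-H bond. A reaction energy here is the product side's energy less the reactant side's, taken between the separate, relaxed molecules of the two sides; the class is one in which one molecule becomes two; the level is B3LYP-D3(BJ)/def2-SVP in the gas phase, for geometries and harmonic frequencies too. This step has an electronic reaction energy of 0.4 kcal/mol; with zero-point energy it stands at -2.0 kcal/mol: a correction of -2.4 kcal/mol. The correction is a change in zero-point energy, the energy that every vibration keeps even at absolute zero: two molecules made from one have fewer vibrations together than the one had. Taking every class together, over 8,144 computed steps in which one molecule becomes two, none larger than 24 non-hydrogen atoms, the correction has a median of -3.8 kcal/mol, and four in five lie between -5.0 kcal/mol and -2.4 kcal/mol; without a class to go by, the estimate is the electronic reaction energy less 3.8 kcal/mol, give or take 1.4 kcal/mol. Within the class, over 39 counted steps, the correction has its median at -2.9 kcal/mol; -3.1 kcal/mol to -2.3 kcal/mol holds four of five; the step told here stands inside that range. With the class known, take 2.9 kcal/mol off a further step's electronic reaction energy to get the one with zero-point energy, with a margin of 0.6 kcal/mol, as far as that range reaches from the median; the margins told here describe the correction's spread, not the reaction energy's accuracy. For this step the count of molecules alone leads to -3.4 kcal/mol, the calculation to -2.0 kcal/mol: a gap of 1.4 kcal/mol, inside the count's margin of 1.4 kcal/mol. With the class's median instead, 0.4 kcal/mol less 2.9 kcal/mol makes -2.5 kcal/mol, 0.5 kcal/mol away from the computed -2.0 kcal/mol, inside the class's margin of 0.6 kcal/mol; on this step the class's rule is the closer of the two. With the geometries unchanged, a better level, ωB97M-V/def2-TZVP, gives this step an electronic reaction energy of +4.8 kcal/mol. With zero-point energy that makes +2.4 kcal/mol, which is uphill, not downhill.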